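`C[O:2][C:8][O:3]C.C[SiH:1](C)C`

Two methoxy groups sit on the reacting carbon C8 of dimethoxycarbene, `C[O:2][C:8][O:3]C`, joined through O2 and O3, and three methyl groups sit on the reacting silicon Si1 of trimethylsilane, `C[SiH:1](C)C`, which also bears H1. The product side holds one molecule, (dimethoxymethyl)trimethylsilane, `C[O:2][C@@H:8]([O:3]C)[Si:1](C)(C)C`. As drawn, from left to right, this step is an insertion of a singlet carbene into the Si-H bond of a hydrosilane. All three molecules are drawn neutral. On the left of the drawing C8 has two bonds and bears no hydrogen, while the silicon atom of the hydrosilane has four bonds, one of them to H1. On the right C8 has four bonds. The new bonds are C8-Si1 and C8-H1, and the bond that is gone is Si1-H1: two bonds form and one breaks. Both atoms of the lost bond end up on the same carbon, each bonded to C8 and separated from the other. All the drawn bond changes lie among the three atoms C8, Si1 and H1. A reaction energy here is the product side's energy less the reactant side's, taken between the separate, relaxed molecules of the two sides; the geometries, the harmonic frequencies and the energies all come from one level, B3LYP-D3(BJ)/def2-SVP in the gas phase; in this class two molecules become one; free energies are for ideal gases at 298.15 K, each species at 1 atm. This step's reaction energy is -44.8 kcal/mol in electronic energy and -30.3 kcal/mol in free energy: a correction of +14.5 kcal/mol. By itself the entropy term is +11.1 kcal/mol: of two molecules' translation and rotation only one molecule's is left in the product; the rest of the correction, +3.4 kcal/mol, is zero-point energy and thermal enthalpy. Across all classes, over 22,021 computed steps in which two molecules become one (none larger than 28 non-hydrogen atoms), the correction has a median of +18.1 kcal/mol, and four in five lie between +16.1 kcal/mol and +19.7 kcal/mol; a step of an unknown class can go by this: add 18.1 kcal/mol to its electronic reaction energy, give or take 2.0 kcal/mol. That margin comes from the classes counted, most of them cycloadditions, and does not hold for every class: many steps that join two molecules add only about 15 kcal/mol. Set apart as this class, 39 counted steps show a median correction of +16.8 kcal/mol, with +15.1 kcal/mol to +18.3 kcal/mol for four in five; the step told here stands under that range. To estimate the reaction energy in free energy of a further step of this class, add 16.8 kcal/mol to its electronic reaction energy and allow 1.7 kcal/mol, that range's farthest reach from its median; it is the correction's spread that the margin measures: how accurate the reaction energy is at this level is another matter. Here the rule by the count of molecules yields -26.7 kcal/mol and the calculation -30.3 kcal/mol: a gap of 3.6 kcal/mol, outside that rule's margin of 2.0 kcal/mol. The class's rule on this step: -44.8 kcal/mol plus 16.8 kcal/mol gives -28.0 kcal/mol, 2.3 kcal/mol from the computed -30.3 kcal/mol, outside the class's margin of 1.7 kcal/mol; of the two the class's rule lands nearer.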